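Begin with the neighbours of the bond you are about to turn: on one side a triazole ring carrying a chloropyridone ring, on the other a benzene ring fused to a dioxane ring. Here is the whole molecule: `c1[c:5](-[c:4]2[n:9](-[c:6]3[c:2]4[O:10]CCOc4cc[cH:8]3)[n:3]c(CC(C)C)[n:1]2)[cH:7][nH]c(c1Cl)=O`

Read the bonds with care. N9 belongs to the triazole, C6 belongs to the benzene ring, and the single bond N9-C6 joins them. The triazole also carries an isobutyl group on the carbon between N1 and N3, well away from the action. What kind of motion is this? No bond forms or breaks: this is a biaryl-type turn through the plane. Who stands guard at the axis? Of the four atoms beside the axis, C2 belongs to a fused ring, C8 bears a hydrogen, C4 bears an aryl ring and N3 is bare. And where do your figures come from? The neural network potential OrbMol v2 gave both geometries and energies.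

Now look at what the drawing leaves open. The pyridone ring holds a chlorine atom beside its carbonyl group, and C5 is its root atom. O10 hangs on C2 as part of the dioxane ring. Which atoms meet on the route you will follow? Going through the plane brings C4 past C8 and N3 past C2. Does the pyridone ring sit still meanwhile? A turn about C4-C5 comes with the motion.

Follow the shape through the turn. The twist about N9-C6 passes from about 80° through 5° at the saddle to about 80°. At the saddle point the torsion C4-N9-C6-C2 comes to 173°. Does the axis itself stretch? At the transition state N9-C6 is 1.43 Å; it is 1.42 Å before the turn and 1.42 Å after the turn. What about the angle at N9? The angle N3-N9-C6 reads 121° in the transition state, against 120° before the turn and 121° after the turn. How tight do the passing atoms get? Where C4 passes C8, the nearest approach is C5···H8 at 2.27 Å. Where N3 passes C2, the nearest approach is N3···O10 at 2.57 Å.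

Turn now to the energies, and keep in mind what stands behind them. The potential stands in for ωB97M-V in def2-TZVPD. Which ruler are you reading? Counting starts at the starting form, with gas-phase electronic energy. Setting out from the form before the turn, the molecule faces a climb of 12.7 kcal/mol to the saddle point. A single starting conformer underlies the barrier. And how do the two ends compare? The end minus the start is 0.0 kcal/mol, too little to call one the lower. Keep one last boundary in view as you close the drawing. Only this passage was computed, not the one that brings C4 past C2.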